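`O=[C:7]=[C:6](Oc1ccccc1)/[CH:5]=[CH:4]\[CH:1]=[CH2:9]`

A: Start with what sits on the reacting atoms. C7 is the central carbon of a ketene, with its oxygen on one side and C6 on the other. C6 carries the phenoxy group, and a chain of three CH carbons, C5, C4 and C1, leads away from it.

B: And the other end of the chain?

A: C9 is a bare methylene end, bonded to C1, with no group on it. Here is the whole step: `O=[C:7]=[C:6](Oc1ccccc1)/[CH:5]=[CH:4]\[CH:1]=[CH2:9]>>O=[C:7]1[CH2:9][CH:1]=[CH:4][CH:5]=[C:6]1Oc1ccccc1`

B: What kind of step is that?

A: The step drawn here, read from left to right, is a six-electron ring closure of a dienylketene to a cyclohexa-2,4-dienone.

B: Which bonds change as drawn?

A: One bond forms, C7-C9, and none breaks. The new ring of the product has six members. C6-C5 rises to a double bond, and so does C4-C1. C7-C6 drops to a single bond, as do C5-C4 and C1-C9. The oxygen stays doubly bonded to C7 as a carbonyl group, and the phenoxy group stays on C6.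

B: Before any number, what would one expect from those structures alone?

A: The forecaster reasoned that C7 would be an eager acceptor for the methylene end. The forecaster thought that a low-lying orbital at C7 would make this closure easier than that of an all-carbon triene.

B: What does the phenoxy group do in that reasoning?

A: The forecaster expected it to temper C7 slightly and to add a little to the barrier. The forecaster guessed a figure for the barrier from these effects.

B: And the position of the transition state on the path?

A: The forecaster expected an early transition state because the closure should be strongly exothermic and C7 should be very reactive.

B: Any intermediate on the way?

A: The forecaster pictured one concerted bond formation with no intermediate, so the path should run in one stage.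

B: Then let us go to the calculation. On what terms do we count?

A: The level is B3LYP-D3(BJ)/def2-SVP in the gas phase and the energies are given in electronic energy, unless something else is named; a barrier is counted from the minimum at the reactant end of the path. The charges are IAO charges and the bond orders are of Wiberg's kind, in the IAO basis.

B: How high is the climb?

A: The climb comes out as a 2.5 kcal/mol barrier in electronic energy above the minimum at the reactant end of the path at B3LYP-D3(BJ)/def2-SVP in the gas phase. Beside it stands a 5.0 kcal/mol barrier in electronic energy above the minimum at the reactant end of the path at ωB97M-V/def2-TZVP//B3LYP-D3(BJ)/def2-SVP in the gas phase.

B: And the figure from the forecast?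

A: The blind forecast of 12.0 kcal/mol for the barrier in electronic energy above the minimum at the reactant end of the path at B3LYP-D3(BJ)/def2-SVP in the gas phase came out 9.5 kcal/mol too high.

B: Where on the path does the transition state lie?

A: The transition state comes at 28% of the stretch of the path in which the bonds change. The blind forecast that the transition state would be early holds: judged by how far the bond changes have come, the transition state is early.

B: What about the shape of the path as a whole?

A: The forecast that the path would run in one stage holds: the path has a single stage.

B: Which atoms do we watch along the stretch in which the bonds change?

A: The two ends of the new bond, C7 and C9. At 27% of the stretch of the path in which the bonds change the electronic energy at B3LYP-D3(BJ)/def2-SVP in the gas phase is 2.6 kcal/mol above the minimum at the reactant end of the path, with C7-C9 at 2.37 Å (bond order 0.20).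

B: Take the same two atoms further along the path.

A: Next comes at 50% of that stretch the energy is -0.7 kcal/mol, with C7-C9 at 2.11 Å (bond order 0.47). The point at 50% of that stretch is not the path's end: its energy stands 38.8 kcal/mol above the minimum at the product end of the path. The calculation gives a reaction energy of -39.5 kcal/mol in electronic energy between the minima at the two ends of the path at B3LYP-D3(BJ)/def2-SVP in the gas phase.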